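What could the forecaster see? It had the structures, the bonds that change, the level, the medium and what was asked. It had no number from the calculation. I start where it started, with the drawing, which is `c1coc(/[CH:1]=[CH:6]/[CH2:4][B:5]2OCCO2)n1>>c1coc([C@@H:1]([CH:6]=[CH2:4])[B:5]2OCCO2)n1`.

The step drawn here, read from left to right, is a 1,3-borotropic shift of an allylboron compound.

I read the left side. B5 sits in a five-membered ring with two oxygens, and it is bonded to C4. C4 is a methylene carbon joined to C6. C6 is double-bonded to C1. C1 carries another five-membered ring, one that holds an oxygen and a nitrogen. Now the right side. B5 is bonded to C1, and C1 still carries that ring. C6 is double-bonded to C4, the terminal carbon. So B5-C1 forms and B5-C4 breaks. C4-C6 rises to a double bond and C6-C1 drops to a single bond. Boron has to cross three carbons. That fixes the bookkeeping.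

Now the forecaster's reasoning. The forecaster pictured boron bridging C4 and C1 through its empty p orbital. The forecaster reasoned that the allyl fragment would carry partial anionic character. The forecaster argued that the two ring oxygens donate into that orbital and blunt the Lewis acidity of boron. That should weaken the bridging contact and raise the barrier. The forecaster reasoned that conjugation of the ring on C1 with the double bond should stabilise the reactant and be lost in the product. The same ring should also stabilise negative character at C1 in the transition state. The forecaster judged that the step should still be uphill. The transition state should then shift somewhat toward the product side. Both boron-carbon contacts should be long and partial. The forming B5-C1 contact should be a little shorter than the breaking B5-C4 contact. The forecaster concluded that the geometry should stay nearly symmetric and that the position should be central. The forecaster inferred one value for the barrier and one distance for each contact.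

Now the optimised structures. I start with the bond that breaks. The calculation has B5-C4 measuring 1.58 Å at the reactant end of the path, and then B5-C4 measuring 1.93 Å at the transition state. The forecast of 2.18 Å for B5-C4 came out 0.25 Å too long.

Next, the bond that forms. The computed path has B5-C1 measuring 1.85 Å, and it ends with B5-C1 measuring 1.59 Å at the product end of the path. On this contact, the blind forecast of 2.08 Å for B5-C1 at the transition state came out 0.23 Å too long.

Lengths are done. I turn to bond orders. The charges are IAO charges and the bond orders are of Wiberg's kind, in the IAO basis, at B3LYP-D3(BJ)/def2-SVP. The boron contacts appear as B5-C1 with a bond order of 0.47 at the transition state and B5-C4 with a bond order of 0.42. The two carbon-carbon bonds of the allyl unit appear as C4-C6 with a bond order of 1.33 and C6-C1 with a bond order of 1.18. B5-C1 stands at 51% of its change in bond order, and B5-C4 stands at 57% of its change in bond order. The two forming and breaking bonds have made 54% of their change in bond order on average.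

Where on the path does the saddle point stand? The blind forecast that the transition state would be central holds: this is a central transition state. The path runs in one stage.

The energy comes at the end. Unless something else is named, an energy here is an electronic energy at ωB97M-V/def2-TZVP on geometries from B3LYP-D3(BJ)/def2-SVP in the gas phase, and a barrier is counted from the minimum at the reactant end of the path. The calculation puts the step at a reaction energy of 5.6 kcal/mol in electronic energy between the minima at the two ends of the path at ωB97M-V/def2-TZVP//B3LYP-D3(BJ)/def2-SVP in the gas phase. To get across, the molecule has to pass a barrier in electronic energy above the minimum at the reactant end of the path at ωB97M-V/def2-TZVP//B3LYP-D3(BJ)/def2-SVP in the gas phase that comes to 41.4 kcal/mol. The blind forecast of 34.0 kcal/mol for the barrier in electronic energy above the minimum at the reactant end of the path at ωB97M-V/def2-TZVP//B3LYP-D3(BJ)/def2-SVP in the gas phase came out 7.4 kcal/mol too low.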